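`CCc1ccc(-[c:2]2[n:4][s:1][c:8](=O)[o:6]2)cc1`

C2-O6 and S1-C8 are the two bonds that have to break in `CCc1ccc(-[c:2]2[n:4][s:1][c:8](=O)[o:6]2)cc1>>CCc1ccc([C:2]#[N+:4][S-:1])cc1.O=[C:8]=[O:6]`.

As drawn, from left to right, this step is a loss of carbon dioxide from a 1,3,4-oxathiazol-2-one to a nitrile sulfide.

What is the molecule on the left? It is a five-membered heterocycle with one sulfur, one nitrogen, one oxygen and two carbons in the ring. The ring runs C2, N4, S1, C8, O6 and back to C2, with C2-N4 drawn as a double bond. C8 also carries a carbonyl oxygen outside the ring. C2 bears a benzene ring, and the position opposite C2 on that benzene ring carries an ethyl group.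

What stands on the right? One product is the nitrile sulfide `CCc1ccc([C:2]#[N+:4][S-:1])cc1`, an open chain from the benzene ring through C2 and N4 to S1. C2-N4 is drawn there as a triple bond, N4 has a formal positive charge and S1 a formal negative charge. S1 has N4 as its sole partner. The other product is carbon dioxide, in which C8 holds O6 and the former carbonyl oxygen, and C8-O6 rises to a double bond.

Is any bond made between new partners? None is: no two atoms that stand apart on the left are bonded on the right.

A reaction energy is the difference between the separate, relaxed molecules of the two sides; the comparison is of electronic energies in the gas phase; the geometries come from B3LYP-D3(BJ)/def2-SVP and stay the same at both levels.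

For this step the calculation gives a reaction energy of 14.5 kcal/mol at B3LYP-D3(BJ)/def2-SVP and of 21.7 kcal/mol at ωB97M-V/def2-TZVP; that is a shift of +7.2 kcal/mol.

Within the class, over 261 counted steps, the median shift is +7.5 kcal/mol and eight of ten fall between +6.1 kcal/mol and +9.0 kcal/mol; this step is among those counted and lies inside that span.

With a further step of this class in hand, the estimate of the reaction energy at ωB97M-V/def2-TZVP is the value at B3LYP-D3(BJ)/def2-SVP plus 7.5 kcal/mol, allowing 1.5 kcal/mol, as far as that span reaches from the median; what the margin covers is the shift's spread among the counted steps, not the error of either level.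

For this step the rule yields 14.5 kcal/mol plus 7.5 kcal/mol, that is 22.0 kcal/mol; the value computed at ωB97M-V/def2-TZVP is 21.7 kcal/mol; the difference, 0.3 kcal/mol, is inside the margin.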